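`COC(=O)[C:8]([C:6](C(C)(C)C)=[CH2:4])=[N+:1]=[N-:5]`

The bond that has to be made is C4-N5 and none has to be broken, as the drawing shows: `COC(=O)[C:8]([C:6](C(C)(C)C)=[CH2:4])=[N+:1]=[N-:5]>>COC(=O)[C:8]1=[C:6](C(C)(C)C)[CH2:4][N:5]=[N:1]1`. The step drawn here, read from left to right, is a 1,5-electrocyclisation of a vinyldiazo compound to a 3H-pyrazole. The reactant is a methyl ester whose carbon C8 carries the diazo group, with N1 bound to C8 and N5 as the terminal nitrogen; N1 bears the formal positive charge and N5 the formal negative one. C8 also carries the ester group and is joined by a single bond to C6. C6 bears a tert-butyl group and is doubly bonded to C4, a methylene end with two hydrogens. The methylene carbon C4 and the terminal nitrogen N5 are the two ends of the chain C4, C6, C8, N1, N5. In the step, C4-N5 forms, C4-C6 and N1-C8 drop to single bonds, and C6-C8 rises to a double bond. The product is a five-membered ring of three carbons and two adjacent nitrogens, free of formal charges, in which the ester group and the tert-butyl group stand on the two ring carbons of the new carbon-carbon double bond. Counted from the reactant at its lowest located minimum: electronic energies, gas phase, geometries from B3LYP-D3(BJ)/def2-SVP throughout. Between M06-2X/def2-TZVP and ωB97M-V/def2-TZVP this step's barrier moves by -2.9 kcal/mol: from 30.3 kcal/mol to 27.4 kcal/mol. Among the 65 steps of its class computed alike the median move is -3.4 kcal/mol; between -3.8 kcal/mol and -3.0 kcal/mol lie eight of ten: this step lies over the upper end of that span. Take the barrier at M06-2X/def2-TZVP of a next step computed alike and add the median of its class; the barrier at ωB97M-V/def2-TZVP should lie within 0.4 kcal/mol of that: it held in eight of ten or more of these steps. This step's own two misses: 2.9 kcal/mol with nothing added, 0.5 kcal/mol with the median added (26.9 kcal/mol against 27.4 kcal/mol); the second is outside the allowance. The 65 steps counted include this step.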